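The forecaster had before it the drawn reaction, `C[C:9](=[CH2:7])/[C:6](N)=[N:1]\[C:8](=O)[NH2:4]>>C[C:9]1([NH2:4])[CH2:7][C:6]1(N)[N:1]=[C:8]=O`, the bonds that change, and the kind of barrier that was asked for. It had no geometry of the saddle point, no energy and no bond order.

What do the structures alone say? In `[CH2:7]=[C:9](C)/[C:6](N)=[N:1]\[C:8]([NH2:4])=O` an alkene carbon C9, which carries a methyl group and the methylene carbon C7, is joined to C6. C6 bears an amino group and is double-bonded to N1. N1 is joined to the carbonyl carbon C8, and C8 carries the amino nitrogen N4. In `C[C:9]1([NH2:4])[CH2:7][C:6]1(N)[N:1]=[C:8]=O` C6, C7 and C9 make up a three-membered ring. C6-C7 forms and C9-N4 forms, while C8-N4 breaks. C9-C7 drops to a single bond, as does C6-N1, and C8-N1 rises to a double bond. The reacting atoms N1, C6, C7, C9, N4 and C8 form a ring of six atoms at the transition state.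

Where on the path would the saddle point lie? The forecaster reasoned that building a small ring and cutting the amide bond should cost energy overall. It expected a transition state close to the product for that reason, with the two new bonds already drawn in.

Which of the new bonds would be the tighter one? The forecaster thought that the ring closure would run a little ahead of the transfer of nitrogen, since C6 should become pyramidal as N1 turns into part of the isocyanate. It judged that C9 would attract the arriving nitrogen only weakly. C9-N4 was therefore expected to be clearly bonding but not as tight as the ring-closing contact.

How high would the barrier be? The forecaster argued that three bond changes in one motion should find no cyclic flow of electrons to ease them. It expected the cost of ring building and of amide cleavage to show up in the barrier.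

Now the geometry. The calculation locates a saddle point with a single imaginary frequency of 145i cm-1, and it shows C6-C7 at 2.30 Å and C9-N4 at 1.50 Å and C8-N4 at 1.75 Å at the transition state. For reference, the optimised ends of the path have C6-C7 at 1.52 Å at the product end of the path and C9-N4 at 1.44 Å. The amide bond starts out with C8-N4 at 1.37 Å at the reactant end of the path.

How far has each bond come? Here by bond order is meant the Wiberg bond order in the IAO basis, by charge the IAO charge, at B3LYP-D3(BJ)/def2-SVP. By the calculation, C9-N4 has covered 87% of the way to its product bond order at the transition state, while C6-C7 has covered 36% of the way to its product bond order. The guess that the ring closure would run ahead, with C6-C7 the tighter new bond, does not hold. For the breaking bond, C8-N4 has covered 53% of the way to its product bond order. Over all of them, on average the three forming and breaking bonds stand at 59% of their change in bond order, and the calculation gives a synchronicity of 0.76 at the transition state.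

Which bond moves in the imaginary mode? The calculation finds that of the stretching of the three forming and breaking bonds in the imaginary mode, C8-N4 makes up 65%, and that of the stretching of the three forming and breaking bonds in the imaginary mode, C9-N4 makes up 3%.

Where does the charge sit while C7 waits for its new bond? The calculation puts -0.27 e on C7 at the reactant end of the path and -0.62 e on C7 at the transition state.

Then the energies: what follows is electronic energy at ωB97M-V/def2-TZVP on geometries from B3LYP-D3(BJ)/def2-SVP in the gas phase wherever nothing else is named, with each barrier counted from the minimum at the reactant end of the path. The calculation gives a barrier of 58.9 kcal/mol in electronic energy above the minimum at the reactant end of the path at ωB97M-V/def2-TZVP//B3LYP-D3(BJ)/def2-SVP in the gas phase. The same path has a reaction energy of 23.8 kcal/mol in electronic energy between the minima at the two ends of the path at ωB97M-V/def2-TZVP//B3LYP-D3(BJ)/def2-SVP in the gas phase. Across the functionals, the same saddle point gives a barrier in electronic energy above the minimum at the reactant end of the path in the gas phase of 56.9 kcal/mol at B3LYP-D3(BJ)/def2-SVP, 59.3 kcal/mol at M06-2X/def2-TZVP and 58.9 kcal/mol at ωB97M-V/def2-TZVP.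

The verdicts come guess by guess. On the height of the climb, the blind forecast of 63.0 kcal/mol for the barrier in electronic energy above the minimum at the reactant end of the path at ωB97M-V/def2-TZVP//B3LYP-D3(BJ)/def2-SVP in the gas phase came out 4.1 kcal/mol too high. On the place of the saddle point, the blind forecast that the transition state would be late does not hold: the transition state is central. On the ring-closing contact, the blind forecast of 2.05 Å for C6-C7 at the transition state came out 0.25 Å too short. On the nitrogen transfer, the forecast of 2.00 Å for C9-N4 came out 0.50 Å too long.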